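`C/[N:1]=[N+:2](\C)[N-:9]c1ccccc1.CS[C:5]#[CH:8]>>CS[C:5]1=[CH:8][N:1](C)[N:2](C)[N:9]1c1ccccc1`

`C/[N:1]=[N+:2](\C)[N-:9]c1ccccc1.FC(F)(F)[C:5]#[CH:8]>>C[N:1]1[N:2](C)[N:9](c2ccccc2)[C:5](C(F)(F)F)=[CH:8]1`

The two reactions drawn here belong to one class: read from left to right, each is a 1,3-dipolar cycloaddition of an azimine to an alkyne.

Between the methylthio member and the trifluoromethyl member a single group is exchanged: the group on C5 of the alkyne, methylthio in the one and trifluoromethyl in the other. The azimine is the same molecule in both members, an open chain of three nitrogen atoms. N1 carries a methyl group and is drawn with a double bond to N2. N2 carries another methyl group and the formal positive charge, and N9 carries the phenyl group and the formal negative charge. The alkyne is terminal in both members: C8 carries a hydrogen atom, C5 carries the varied group, and a triple bond joins the two carbons. In both reactions two new bonds form, N1-C8 and N9-C5, joining the ends of the azimine to the two alkyne carbons, and no bond breaks as drawn. N1-N2 drops to a single bond, and C8-C5 drops to a double bond. The varied group stands directly on a reacting atom: C5 is the carbon that gains the new bond to N9. Each product is a five-membered ring of three nitrogen atoms and two carbon atoms, drawn with no formal charges, with a methyl group on N1, a methyl group on N2 and the phenyl group on N9.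

All barriers here are electronic energies in the gas phase; at 1.0 kcal/mol or less a gap counts as too close to call; both levels use one set of geometries, optimised at B3LYP-D3(BJ)/def2-SVP; the zero of both barriers is the separated molecules.

At B3LYP-D3(BJ)/def2-SVP the barrier is 5.7 kcal/mol for the methylthio member and 3.5 kcal/mol for the trifluoromethyl member; the gap is 2.2 kcal/mol, and the lower barrier is the trifluoromethyl member's.

At ωB97M-V/def2-TZVP one finds a barrier of 11.7 kcal/mol for the methylthio member and of 8.3 kcal/mol for the trifluoromethyl member: the trifluoromethyl member has the lower barrier, by 3.4 kcal/mol.

The methylthio member's barrier moves by +6.0 kcal/mol from B3LYP-D3(BJ)/def2-SVP to ωB97M-V/def2-TZVP, the trifluoromethyl member's by +4.8 kcal/mol; with its sign, as the trifluoromethyl member's barrier less the methylthio member's, the gap reads -2.2 kcal/mol and then -3.4 kcal/mol: a move of 1.2 kcal/mol.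

Across 354 counted pairs of 297 reactions in this class, 6.0 kcal/mol is the median size of a barrier's move and 0.5 kcal/mol that of a gap's; eight of ten gaps move by 1.6 kcal/mol or less; taken over the 213 pairs whose gap is called at B3LYP-D3(BJ)/def2-SVP: the same order at ωB97M-V/def2-TZVP in 187, the other order in 1, too close to call in 25; this pair is among those counted.

Should a further pair of this class come up, carry the gap over from B3LYP-D3(BJ)/def2-SVP to ωB97M-V/def2-TZVP unchanged and allow 1.6 kcal/mol, which covers eight cases of ten; the barriers themselves move at least twice as far: 6.0 kcal/mol in the median against 0.5 kcal/mol; what is counted is what the change of level does to a pair's gap, not the error of either level.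

With 1.2 kcal/mol, the move of this pair's gap lies within the allowance of 1.6 kcal/mol; and the order stands: the lower barrier is the trifluoromethyl member's at B3LYP-D3(BJ)/def2-SVP and at ωB97M-V/def2-TZVP.

How often such an estimate holds was counted on some computed cases of the class; for further cases it may hold less often.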